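Two bonds have to change in `C[N+:6](C)([O-:3])[CH2:4]/[CH:8]=[CH:9]/C1CC1>>C[N:6](C)[O:3][C@@H:9](C1CC1)[CH:8]=[CH2:4]`: C9-O3 forms and C4-N6 breaks. The drawing asks for more than that pair. C8-C4 rises to a double bond, and C9-C8 drops to a single bond. In the reactant, N6 carries a formal positive charge and O3 a formal negative charge. Both formal charges are gone in the product, where the nitrogen-oxygen bond is still in place and O3 has moved onto the carbon that bears the cyclopropyl group.

As drawn, from left to right, this step is a [2,3]-Meisenheimer rearrangement of an allylic amine oxide.

A barrier is a difference, and a careful reader asks what stands at each end of it. How high is the saddle point between these two structures? Counted from where? Does the number stay put when other levels of theory are applied to the same geometries? And where does the step end?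

To fix the terms, here the level is ωB97M-V/def2-TZVP//B3LYP-D3(BJ)/def2-SVP in the gas phase, energies are told in electronic energy and a barrier is measured from the reactant at its lowest located minimum, save where something else is named. On those terms the calculation finds a 20.1 kcal/mol barrier at ωB97M-V/def2-TZVP//B3LYP-D3(BJ)/def2-SVP in the gas phase, in electronic energy, above the reactant at its lowest located minimum.

That number has a zero, and the zero deserves a check. Where else can the count begin? The same saddle point has a 20.1 kcal/mol barrier at ωB97M-V/def2-TZVP//B3LYP-D3(BJ)/def2-SVP in the gas phase, in electronic energy, above the minimum at the reactant end of the path.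

Now the level of theory, with the structures left untouched. What does each level make of the same saddle point and the same minima? One set of structures, the saddle point and the minima on both sides as optimised at B3LYP-D3(BJ)/def2-SVP, gives a barrier in electronic energy above the reactant at its lowest located minimum in the gas phase of 9.9 kcal/mol at B3LYP-D3(BJ)/def2-SVP, 21.4 kcal/mol at M06-2X/6-311+G(d,p), 21.9 kcal/mol at M06-2X/def2-TZVP and 20.1 kcal/mol at ωB97M-V/def2-TZVP.

How large is each shift against the level that produced the geometries? With B3LYP-D3(BJ)/def2-SVP as the reference, M06-2X/6-311+G(d,p)//B3LYP-D3(BJ)/def2-SVP gives a barrier, counted from the reactant at its lowest located minimum, that is 11.5 kcal/mol higher, in electronic energy in the gas phase. For the other basis set, with B3LYP-D3(BJ)/def2-SVP as the reference, M06-2X/def2-TZVP//B3LYP-D3(BJ)/def2-SVP gives a barrier, counted from the reactant at its lowest located minimum, that is 12.0 kcal/mol higher, in electronic energy in the gas phase.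

What remains to be known is the far end of the path, the product `C=C[C@@H](ON(C)C)C1CC1`. The step has a reaction energy of -12.3 kcal/mol at ωB97M-V/def2-TZVP//B3LYP-D3(BJ)/def2-SVP in the gas phase, in electronic energy, between the minima at the two ends of the path. The path shows a reaction energy of -14.2 kcal/mol at B3LYP-D3(BJ)/def2-SVP in the gas phase, in electronic energy, between the minima at the two ends of the path.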